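`COC(=O)c1ccc(-c2cnc[c:8]([N:9]=[N+:4]=[N-:7])[n:3]2)cc1`

Notes to self, azide on a ring, for rereading later. C8 is a carbon of a six-membered ring that holds two nitrogens, and the azide chain hangs off it: N9 sits on C8, N4 is in the middle of the chain, N7 is at the free end. N3 is the ring nitrogen right next to C8. The other neighbour of N3 is the ring carbon bearing the aryl group, and that aryl carries the ester group in the para position. Drawn out, the step is `COC(=O)c1ccc(-c2cnc[c:8]([N:9]=[N+:4]=[N-:7])[n:3]2)cc1>>COC(=O)c1ccc(-c2cnc[c:8]3[n:9][n:4][n:7][n:3]23)cc1`.

Reading across: N3-N7 forms. The ester group and the aryl ring are the same on both sides. The product has a five-membered ring fused onto the six-membered one.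

As drawn, from left to right, this step is an azide-tetrazole ring closure.

The saddle point and the minima on both sides were optimised at B3LYP-D3(BJ)/def2-SVP, in gas phase. Every other level is a single point on those geometries. Open questions: how high is the barrier at each level, what does the reaction energy come to at each, and how far does each barrier sit from the value at the geometry's own level?

Unless something else is named, an energy here is an electronic energy at B3LYP-D3(BJ)/def2-SVP in the gas phase and a barrier is counted from the reactant at its lowest located minimum. The reference value for this saddle point is a 21.6 kcal/mol barrier in electronic energy above the reactant at its lowest located minimum at B3LYP-D3(BJ)/def2-SVP in the gas phase. The first single point puts it at a 21.5 kcal/mol barrier in electronic energy above the reactant at its lowest located minimum at M06-2X/6-31G(d)//B3LYP-D3(BJ)/def2-SVP in the gas phase. Swap only the basis set and the calculation has a 24.0 kcal/mol barrier in electronic energy above the reactant at its lowest located minimum at M06-2X/def2-TZVP//B3LYP-D3(BJ)/def2-SVP in the gas phase. A different functional on that same basis set brings a 20.7 kcal/mol barrier in electronic energy above the reactant at its lowest located minimum at ωB97M-V/def2-TZVP//B3LYP-D3(BJ)/def2-SVP in the gas phase.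

Now the two ends of the step, in the same order. The geometry's own level has a 4.5 kcal/mol reaction energy in electronic energy between the reactant and the product, each at its lowest located minimum at B3LYP-D3(BJ)/def2-SVP in the gas phase. The first single point comes out with a -2.4 kcal/mol reaction energy in electronic energy between the reactant and the product, each at its lowest located minimum at M06-2X/6-31G(d)//B3LYP-D3(BJ)/def2-SVP in the gas phase. Swapping the basis set brings a 0.7 kcal/mol reaction energy in electronic energy between the reactant and the product, each at its lowest located minimum at M06-2X/def2-TZVP//B3LYP-D3(BJ)/def2-SVP in the gas phase. The other functional on that basis set has a -1.6 kcal/mol reaction energy in electronic energy between the reactant and the product, each at its lowest located minimum at ωB97M-V/def2-TZVP//B3LYP-D3(BJ)/def2-SVP in the gas phase.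

Back to the saddle point, for the shifts, level by level. For the first single point, set against B3LYP-D3(BJ)/def2-SVP, M06-2X/6-31G(d)//B3LYP-D3(BJ)/def2-SVP moves the barrier, counted from the reactant at its lowest located minimum, by 0.1 kcal/mol: the two values count as about the same; both barriers are in electronic energy in the gas phase. With the basis set swapped, set against B3LYP-D3(BJ)/def2-SVP, M06-2X/def2-TZVP//B3LYP-D3(BJ)/def2-SVP raises the barrier, counted from the reactant at its lowest located minimum, by 2.4 kcal/mol; both barriers are in electronic energy in the gas phase. And with the other functional on that basis set, set against B3LYP-D3(BJ)/def2-SVP, ωB97M-V/def2-TZVP//B3LYP-D3(BJ)/def2-SVP moves the barrier, counted from the reactant at its lowest located minimum, by 0.9 kcal/mol: the two values count as about the same; both barriers are in electronic energy in the gas phase.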